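How high is the climb in this step, and where between its two ends does the saddle point lie?

The step as drawn: `CC(C)(C)/[C:2](=[CH:1]/[N-:7][N+:5]#[C:9]C)[CH3:6]>>CC(C)(C)[C:2](/[CH:1]=[N:7]\[N:5]=[CH:9]\C)=[CH2:6]`. As drawn, from left to right, this step is a [1,6] shift of hydrogen from a methyl group, cis to the dipole on the far carbon of the vinyl group, to the nitrile carbon of an N-vinyl nitrile imine, giving an azine. This shift is one of two rival steps of this nitrile imine, and this calculation does not show it to beat the other, ring closure to a 4H-pyrazole.

Reading the drawing: H6 starts on C6, a methyl carbon attached to C2. C2 also carries the tert-butyl group and is double-bonded to C1. From C1 the chain runs through N7, which bears the formal minus charge, to N5, which bears the formal plus charge. N5 is triple-bonded to C9, whose other substituent is a methyl group. On the right, the former H6 is bonded to C9, and the product carries no formal charges. So one bond forms, H6-C9, and one breaks, H6-C6. The chain has to reorganise as well: C6-C2 rises to a double bond, C2-C1 drops to a single bond, C1-N7 rises to a double bond, and N5-C9 is drawn triple on the left and double on the right.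

Open questions for me: how long are the two bonds to H6 at the saddle point? Has one of them come further than the other? Does H6 change its charge on the way? What has the chain done by then?

The bond orders are of Wiberg's kind, in the IAO basis and the charges are IAO charges, at B3LYP-D3(BJ)/def2-SVP.

The optimised saddle structure has H6-C9 at 1.38 Å and H6-C6 at 1.34 Å at the transition state. For scale, I keep H6-C6 measuring 1.10 Å at the reactant end of the path and H6-C9 measuring 1.10 Å at the product end of the path. In bond orders, the saddle structure has a bond order of 0.43 for H6-C9 at the transition state and a bond order of 0.49 for H6-C6. As for progress, H6-C9 stands at 46% of its change in bond order, and H6-C6 stands at 48% of its change in bond order. At the transition state, H6-C6 and H6-C9 are about equally far along.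

Now the charge on the migrating atom: H6 has 0.13 e on H6 at the reactant end of the path and 0.12 e on H6 at the transition state.

The chain at the saddle point shows a bond order of 1.28 for C6-C2, a bond order of 1.33 for C1-N7 and a bond order of 1.48 for C2-C1. At the nitrogen end, the same structure has a bond order of 1.96 for N5-C9 and a bond order of 1.37 for N5-N7.

Where does all this place the saddle point between reactant and product? The saddle point is central, and the two forming and breaking bonds have made 47% of their change in bond order on average at the transition state. Along the path the bonds change in one stage.

Now the energies. The setting, unless another is named: free energy (harmonic, 1 atm), ωB97M-V/def2-TZVP//B3LYP-D3(BJ)/def2-SVP, the gas phase, with a barrier measured from the reactant at its lowest located minimum. The climb to the saddle point comes out as a barrier of 25.1 kcal/mol above the reactant at its lowest located minimum, in free energy (harmonic, 1 atm) at ωB97M-V/def2-TZVP//B3LYP-D3(BJ)/def2-SVP in the gas phase. The step ends with a -22.2 kcal/mol reaction energy between the reactant and the product, each at its lowest located minimum, in free energy (harmonic, 1 atm) at ωB97M-V/def2-TZVP//B3LYP-D3(BJ)/def2-SVP in the gas phase.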